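What does a second kind of calculation, on the same geometries, make of the barrier of this ring closure?

Take the reaction as drawn, and look at which groups sit on and next to the reacting atoms: `CO[C+]([CH:4]=[CH2:7])/[CH:2]=[CH:3]/C(F)(F)F>>COC1=[CH:2][C@H:3](C(F)(F)F)[CH2:7][CH+:4]1`. As drawn, from left to right, this step is a 4 pi electrocyclic ring closure of a pentadienyl cation.

The reactant is an open-chain cation. Its formal positive charge stands on an unlabelled carbon, and that carbon bears three groups: a methoxy group and two alkenyl arms. One arm is a vinyl group: C4 is joined to the cationic carbon and bears one hydrogen, and C7 is the methylene end of that arm, with two hydrogens. The other arm starts at C2, which bears one hydrogen and is joined by a double bond to C3. C3 bears one hydrogen and the trifluoromethyl group, which is drawn trans to the cationic carbon across C2-C3. The two chain ends that meet in this step are therefore C7, with its two hydrogens, and C3, with its trifluoromethyl group. C2 and C4 flank the cationic carbon, and each bears one hydrogen.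

Now the change. C7-C3 forms, and it is the one new bond of the step; nothing breaks. C7-C4 drops to a single bond, and C2-C3 drops to a single bond. The product has a five-membered ring made of the methoxy-bearing carbon, C2, C3, C7 and C4. Its one double bond joins the methoxy-bearing carbon to C2, C3 is now a stereocentre holding hydrogen and the trifluoromethyl group, C7 is a ring methylene, and C4 bears the formal positive charge.

On geometries from B3LYP-D3(BJ)/def2-SVP throughout: electronic energies in the gas phase, with barriers from the reactant at its lowest located minimum. +0.1 kcal/mol: by so much this step's barrier moves from B3LYP-D3(BJ)/def2-SVP, 21.7 kcal/mol, to B3LYP-D3(BJ)/def2-TZVP, 21.8 kcal/mol. Over 188 steps of the class, computed alike, that change has a median of 0.0 kcal/mol; its middle eight tenths run from -0.8 kcal/mol to +0.4 kcal/mol: this step lies inside that span. The class's median move, 0.0 kcal/mol, is small: what counts on a next step of this class computed alike is the allowance: the barrier at B3LYP-D3(BJ)/def2-SVP with the median added came within 0.8 kcal/mol of the barrier at B3LYP-D3(BJ)/def2-TZVP in eight of ten or more of these steps. For this step the sum is 21.7 kcal/mol and the barrier at B3LYP-D3(BJ)/def2-TZVP 21.8 kcal/mol: 0.1 kcal/mol apart, within the allowance; without the median added the miss is 0.1 kcal/mol; this step is one of the 188 steps counted.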